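How high is the barrier for this step, and what exactly is "the barrier" counted from?

Let us start with the drawing, `O=[N+]([O-])[C@H]1[C@H](C2CC2)[C@:2]2(C3CC3)[N:1]=[N:9][C@H:7]1[N:8]=[N:4]2>>O=[N+]([O-])[C@H]1[C@H](C2CC2)[C:2](C2CC2)=[N:1][N:9]=[CH:7]1.[N:4]#[N:8]`. C2 carries a cyclopropyl group and is bonded to N1 and N4. C7 carries a hydrogen and is bonded to N9 and N8. The ring neighbour of C7 bears the nitro group, and the ring neighbour of C2 bears a second cyclopropyl group. Those two neighbours are bonded to each other. Two bridges join C2 and C7, each a pair of nitrogens held by a double bond: N1 with N9, and N4 with N8. Reading across the arrow, C7-N8 breaks and N4-C2 breaks, while N4 and N8 leave as dinitrogen. C7-N9 rises to a double bond, C2-N1 rises to a double bond, and N1-N9 drops to a single bond.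

The step drawn here, read from left to right, is a retro-Diels-Alder loss of dinitrogen from the bridged adduct of an azine and an alkene or allene.

From these structures one would expect both bonds to the leaving bridge to go in a single concerted, pericyclic transition state. The forecaster reasoned that cyclic electron flow should stabilise that transition state and ease the climb. The cyclopropyl group on C2 might offer some conjugative help to the carbon-nitrogen double bond developing there. Opening the bicyclic framework and turning the double bond of the leaving bridge into a very strong triple bond should carry the step strongly downhill.

Now for the energies, and first the convention behind them. Energies are given in electronic energy at ωB97M-V/def2-TZVP//B3LYP-D3(BJ)/def2-SVP in the gas phase and a barrier is counted from the reactant at its lowest located minimum, unless something else is named.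

The calculation finds a 10.6 kcal/mol barrier in electronic energy above the reactant at its lowest located minimum at ωB97M-V/def2-TZVP//B3LYP-D3(BJ)/def2-SVP in the gas phase. The blind forecast of 13.0 kcal/mol for the barrier in electronic energy above the reactant at its lowest located minimum at ωB97M-V/def2-TZVP//B3LYP-D3(BJ)/def2-SVP in the gas phase lies 2.4 kcal/mol over the calculated value.

A barrier always needs a starting point. The minimum at the reactant end of the path serves as a starting point of its own, and counting from it yields a 10.2 kcal/mol barrier in electronic energy above the minimum at the reactant end of the path at ωB97M-V/def2-TZVP//B3LYP-D3(BJ)/def2-SVP in the gas phase.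

Next the method changes while the structures stay as they are. With the saddle point and the minima on both sides kept as optimised at B3LYP-D3(BJ)/def2-SVP, the barrier in electronic energy above the reactant at its lowest located minimum in the gas phase comes to 7.6 kcal/mol at B3LYP-D3(BJ)/def2-SVP, 9.2 kcal/mol at M06-2X/def2-TZVP, 10.8 kcal/mol at ωB97X-D/6-311+G(d,p) and 10.6 kcal/mol at ωB97M-V/def2-TZVP. Seen as a shift, in electronic energy in the gas phase, the change from B3LYP-D3(BJ)/def2-SVP to M06-2X/def2-TZVP//B3LYP-D3(BJ)/def2-SVP raises the barrier, counted from the reactant at its lowest located minimum, by 1.6 kcal/mol. Likewise, in electronic energy in the gas phase, the change from B3LYP-D3(BJ)/def2-SVP to ωB97X-D/6-311+G(d,p)//B3LYP-D3(BJ)/def2-SVP raises the barrier, counted from the reactant at its lowest located minimum, by 3.2 kcal/mol.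

That leaves the place where the step leads. The path ends with a -39.4 kcal/mol reaction energy in electronic energy between the minima at the two ends of the path at ωB97M-V/def2-TZVP//B3LYP-D3(BJ)/def2-SVP in the gas phase. Beside it stands a -37.9 kcal/mol reaction energy in electronic energy between the minima at the two ends of the path at B3LYP-D3(BJ)/def2-SVP in the gas phase. The products, once apart, show a -36.8 kcal/mol reaction energy in electronic energy between the separate, relaxed molecules of the two sides at ωB97M-V/def2-TZVP//B3LYP-D3(BJ)/def2-SVP in the gas phase. The blind forecast of -48.0 kcal/mol for the reaction energy in electronic energy between the separate, relaxed molecules of the two sides at ωB97M-V/def2-TZVP//B3LYP-D3(BJ)/def2-SVP in the gas phase lies 11.2 kcal/mol under the calculated value.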